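What sits on the reacting atoms as drawn? In `C[C:4]#[N+:9][N-:1]c1ccc([N+](=O)[O-])cc1` a methyl group sits on C4, and a phenyl ring with a nitro group para to N1 sits on N1. In `CS(=O)(=O)[C:6]#[N:5]` a methylsulfonyl group sits on C6, whereas N5 carries no group at all. The whole step is drawn as `C[C:4]#[N+:9][N-:1]c1ccc([N+](=O)[O-])cc1.CS(=O)(=O)[C:6]#[N:5]>>CS(=O)(=O)[c:6]1[n:1](-c2ccc([N+](=O)[O-])cc2)[n:9][c:4](C)[n:5]1`.

As drawn, from left to right, this step is a 1,3-dipolar cycloaddition of a nitrile imine to a cyano group.

What is each molecule on the left? The first is an open chain of C4, N9 and N1. A triple bond joins C4 to N9, a single bond joins N9 to N1, N9 bears a formal positive charge and N1 a formal negative charge. In the second, a sulfur atom carries two oxygen atoms and a methyl group and is bonded to C6, and a triple bond joins C6 to N5.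

What stands on the right? The product `CS(=O)(=O)[c:6]1[n:1](-c2ccc([N+](=O)[O-])cc2)[n:9][c:4](C)[n:5]1` is a triazole, a five-membered ring of three nitrogen atoms and two carbon atoms. Its atoms run C6, N1, N9, C4, N5 and back to C6. The methylsulfonyl group on C6 and the aryl ring on N1 now stand on neighbouring ring atoms, and the methyl-bearing C4 lies between N9 and N5.

Which bonds are new, and which are gone? Two bonds form, C4-N5 and N1-C6, and each joins an end of the chain to an end of the triple bond of the second molecule. No bond between labelled atoms breaks. C4-N9 and N5-C6 are drawn triple on the left and stand as ring bonds on the right, and the right side shows no formal charge on N9 or N1.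

A reaction energy is the difference between the separate, relaxed molecules of the two sides; both levels are run on one set of geometries, from B3LYP-D3(BJ)/def2-SVP; the energies are electronic, in the gas phase. The reaction energy of this step is -82.8 kcal/mol at M06-2X/def2-TZVP, -87.5 kcal/mol at ωB97M-V/def2-TZVP; that is a shift of -4.7 kcal/mol. Among the 76 steps counted for this class, the median shift is -2.8 kcal/mol and eight of ten fall between -3.8 kcal/mol and -1.9 kcal/mol; this step, not one of those counted, lies under that span. On a further step of the class, the estimate of the reaction energy at ωB97M-V/def2-TZVP is the value at M06-2X/def2-TZVP less 2.8 kcal/mol, allowing 1.0 kcal/mol, as far as that span reaches from the median; the margin is on the shift between the two levels alone, not on how accurate either level is. For this step the rule yields -82.8 kcal/mol less 2.8 kcal/mol, that is -85.6 kcal/mol, against -87.5 kcal/mol at ωB97M-V/def2-TZVP; the difference, 1.9 kcal/mol, is outside the margin; if the 2.8 kcal/mol is left out, the gap comes to 4.7 kcal/mol.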